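The two reactants share one skeleton. In `C=[C:2]1O[C:3](O)=[C:6](N)[N:7]1C` a five-membered ring holds C2, an oxygen, C3, C6 and N7. C2 carries a methylene group outside the ring, C6 an amino group and N7 a methyl group. The product `C=[C:2]1O[C@:3]1(O)/[C:6](N)=[N:7]/C` has a three-membered ring made of C2, the ring oxygen and C3, with C6 and N7 now outside it. Read off the drawn structures, C3-C2 forms and N7-C2 breaks. C3-C6 drops to a single bond, and N7-C6 rises to a double bond. The four reacting atoms form a ring of four atoms at the transition state.

The single change is made at C3. The hydroxy member bears a hydroxy group there; the hydrogen member, `C=[C:2]1O[CH:3]=[C:6](N)[N:7]1C`, bears a hydrogen and gives `C=[C:2]1O[CH:3]1/[C:6](N)=[N:7]/C`. The varied group therefore sits directly on an atom that receives a new bond, and one bond away from both C2 and C6. What does this exchange do to the barrier? Where does charge sit on C3 and on C2 at each saddle point? How do the two reaction energies compare?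

On conventions: energies are given in electronic energy at B3LYP-D3/TZVP in the gas phase, unless something else is named, and a barrier is counted from the reactant as the data set optimised it on its own. The energies are the RGD1 data set's own, at B3LYP-D3/TZVP; the set assigned each saddle point to its reaction with a trained classifier and reports no path followed from any of them at a DFT level; bond orders and charges are ours, at B3LYP-D3(BJ)/def2-SVP on the data set's geometries. For the barrier, the computed result is that going from the hydrogen member to the hydroxy member lowers the barrier in electronic energy at B3LYP-D3/TZVP in the gas phase (above the reactant as the data set optimised it on its own) by 2.8 kcal/mol, from 70.8 kcal/mol to 68.0 kcal/mol.

The two saddle points can now be set side by side; here by bond order is meant the Wiberg bond order in the IAO basis, by charge the IAO charge, at B3LYP-D3(BJ)/def2-SVP on the data set's geometries. The varied group stands on C3, and the charge there is the nearest thing to ask about: the charge on C3 at the transition state of the hydroxy member, 0.23 e, is more positive than that at the transition state of the hydrogen member, -0.12 e. The partner of C3 in the new bond is C2, the atom that also gives up its bond to N7, and there the charge on C2 at the transition state of the hydroxy member, 0.26 e, is more negative than that at the transition state of the hydrogen member, 0.31 e. For the remaining descriptors of the bond changes, the two members are about the same in the mean share of their change in bond order that the two forming and breaking bonds have made, the charge on N7 and the synchronicity, all at the transition state. On the position of each saddle point between its two sides, the transition state is central in both members.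

The product side is the next item, where the hydroxy group sits on a carbon of the three-membered ring. The calculation finds that the reaction energy in electronic energy at B3LYP-D3/TZVP in the gas phase (between the molecules of the two sides, each as the data set optimised it on its own) for the hydrogen member, 16.1 kcal/mol, is higher than that for the hydroxy member, 7.2 kcal/mol.

Which charge at the transition state goes with the barrier in this pair?

In this pair the lower barrier in electronic energy at B3LYP-D3/TZVP in the gas phase goes with the less positive charge on C2 at the transition state.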